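`C/[CH:8]=[C:10](/O)[C:3](=[O:6])[NH:12]N>>C[CH:8]([C:10](O)=[C:3]=[O:6])[NH:12]N` is the first reaction, and `N/[N:2]=[N:7]/[CH2:5]O>>[NH2+]=[N:2][NH:7][CH-:5]O` is the second reaction. How far apart do the barriers of the hydrazinyl shift in the unsaturated hydrazide and of the hydrogen shift in the triazene lie in electronic energy and in free energy, and which of the two ends up the higher?

The reactant of the first reaction, `C/[CH:8]=[C:10](/O)[C:3](=[O:6])[NH:12]N`, is the hydrazide of an unsaturated hydroxy acid with a chain of four carbon atoms. C8 carries a methyl group and one hydrogen and is joined to C10 by a double bond. C10 bears a hydroxyl group and is bonded to the carbonyl carbon C3. C3 is doubly bonded to O6 and singly bonded to N12, a nitrogen that carries one hydrogen and a terminal amino group. Two bonds change at N12: N12-C8 forms and N12-C3 breaks. The hydrazinyl group leaves the carbonyl carbon and arrives whole on the alkene carbon at the other side of C10. C10-C8 drops to a single bond and C3-C10 rises to a double bond. O6 is doubly bonded to C3 in both drawings. The product, `C[CH:8]([NH:12]N)[C:10](O)=[C:3]=[O:6]`, is a ketene in which C10, C3 and O6 stand in a row, joined by two double bonds that share C3. C10 keeps its hydroxyl group, and C8 is now a saturated carbon bonded to the methyl group, one hydrogen, N12 and C10. The amide link and the alkene of the start are gone; a carbon-nitrogen bond at C8 and the ketene unit are new. N12, C8, C10 and C3 form a ring of four at the transition state, and O6 lies outside it. Each of the bonds to hydrogen in the reactant is found again in the product, on the same atom.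

The reactant of the second reaction, `N/[N:2]=[N:7]/[CH2:5]O`, is a triazene, a chain of three nitrogen atoms. A terminal amino group is singly bonded to N2, N2 is doubly bonded to N7, and N7 carries a hydroxymethyl group whose carbon is C5. C5 holds the hydroxyl group and two hydrogens, one of them H5. Here the atom that moves is H5: C5-H5 breaks and N7-H5 forms, a shift from one atom to its direct neighbour. N2-N7 drops to a single bond. In the product, `[NH2+]=[N:2][NH:7][CH-:5]O`, the double bond is drawn between N2 and the terminal nitrogen, which bears a formal positive charge, while C5, bonded to one hydrogen, the hydroxyl group and N7, bears a formal negative charge. C5, N7 and H5 form a ring of three at the transition state, and N2 lies outside it. A nitrogen-hydrogen bond at N7 and the two formal charges are new; one carbon-hydrogen bond of the hydroxymethyl group is gone.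

Read side by side, the drawings have several things in common. Each reaction turns one chain molecule into an isomer of itself; in each, something bonded to one atom of the chain ends on another atom of the same chain, a double bond moves along the chain in reply, and a hydroxyl group keeps its place. In each, the reacting atoms form a ring at the transition state. There are differences too. What migrates is a group of two nitrogen atoms in one case and a single hydrogen atom in the other. The migrating group passes over one intervening carbon, the hydrogen goes to the adjacent atom; the rings count four and three atoms. The ketene is drawn free of formal charges, the product of the hydrogen shift with two. Read off the lists of reacting atoms, one or more of the bonds that form or break in the second reaction end at a hydrogen atom, in the first reaction none does; both start from one molecule and end as one.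

Each barrier is counted from the minimum at the reactant end of the path; all stand at ωB97M-V/def2-TZVP on geometries from B3LYP-D3(BJ)/def2-SVP in the gas phase. A frequency calculation at B3LYP-D3(BJ)/def2-SVP gives the zero-point and thermal terms; the temperature is 298.15 K. The first reaction's barrier in kcal/mol: electronic energy 65.5; with zero-point energy 63.8; enthalpy 63.5; free energy (harmonic, 1 atm) 64.1; free energy (low modes after Grimme, 1 M) 64.0. The barrier of the second reaction, kind by kind, in kcal/mol: 66.2 (electronic energy), 62.4 (with zero-point energy), 62.2 (enthalpy), 62.5 (free energy, harmonic, 1 atm), 62.5 (free energy, low modes after Grimme, 1 M). A move of the standard state from 1 atm to 1 M changes neither free-energy barrier: one species goes in and one saddle point comes out in each reaction. What is left of the last step once the standard state is set aside, -0.1 in the first reaction and 0.0 kcal/mol in the second, is the low modes' treatment after Grimme.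

For the hydrazinyl shift, whose changing bonds run through N12, C8, C10 and C3, -1.7 kcal/mol is the first reaction's zero-point step; the 2,894 reactions from one molecule with no hydrogen among the atoms whose bonds form or break, whose changing bonds close a ring of four, have a median of -1.9, with the first tenth at -3.3 and the last at -0.8 kcal/mol: it lies between the two tenths. Where H5 passes from C5 to N7, the calculation finds that -3.8 kcal/mol is the second reaction's zero-point step; the 624 reactions from one molecule, where a hydrogen goes from carbon to nitrogen, have a median of -3.9, with the first tenth at -4.9 and the last at -3.1 kcal/mol: it lies between the two tenths. Between the group shift and the hydrogen shift, adding zero-point energy moves the second reaction's barrier by -3.8 and the first reaction's by -1.7 kcal/mol: the second reaction's step is the lower by 2.1 kcal/mol. Counting bonds to hydrogen off the drawings gives eight in the hydrazide and five in the triazene; the first reaction has eight modes above 2,500 cm-1 in the reactant and eight at the saddle point; the second has five and four; in both the first count equals the number of bonds to hydrogen atoms. With C5-H5 the bond that breaks in the second reaction, the modes above 2,500 cm-1 move the first reaction's barrier by -0.5 and the second's by -4.9 kcal/mol: the second reaction's part is the lower by 4.4 kcal/mol; all other modes together move the first's by -1.2 and the second's by +1.1 kcal/mol. For the pair of hydrazinyl shift and hydrogen shift, as in 79 of 100 pairs of this kind, the reaction with a hydrogen among the atoms whose bonds form or break has the lower zero-point step. In the second reaction the bond to hydrogen that is being broken has lost its stiff stretch at the saddle point: that motion has become the way over the barrier; half a quantum of a stretch near 3,000 cm-1, some 4 kcal/mol, is no longer there to be paid. Computed for the group shift and the hydrogen shift side by side, the two barriers, within 1.0 kcal/mol of each other in electronic energy, lie 1.5 kcal/mol apart in free energy (low modes after Grimme, 1 M), the first reaction's the higher.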